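`C[C:7](N)=[O:5].C/[N:6]=[N:9]/N`

Four atoms carry the whole change: N6, C7, O5 and N9 form a ring of four at the saddle point. The reactants are `C[C:7](N)=[O:5]`, with its carbonyl group at C7 and O5, and `C/[N:6]=[N:9]/N`, with a double bond drawn from N6 to N9. In the product `C[N:6]1[N:9](N)[O:5][C:7]1(C)N` two new bonds appear: N6-C7 forms and N9-O5 forms. As drawn, C7-O5 drops to a single bond, and N9-N6 drops to a single bond as well. The drawn product holds these same four atoms in a closed cycle, with a methyl and an amino group on C7, a methyl group on N6 and an amino group on N9.

What must be fixed before any height can be quoted? A convention has to be stated: the level is B3LYP-D3(BJ)/def2-SVP in the gas phase and the energies are given in electronic energy, unless something else is named; a barrier is counted from the separated molecules.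

How high is the saddle point where its geometry was found? The optimised structures yield a 65.6 kcal/mol barrier in electronic energy above the separated molecules at B3LYP-D3(BJ)/def2-SVP in the gas phase.

A sceptic asks at once what that number is worth elsewhere. What does a second level say when it is applied as a single point to the optimised saddle point and minima? There the computed result is a 71.2 kcal/mol barrier in electronic energy above the separated molecules at M06-2X/def2-TZVP//B3LYP-D3(BJ)/def2-SVP in the gas phase. Which way does the difference go, and by how much? Set against the geometry's own level, in electronic energy in the gas phase, the change from B3LYP-D3(BJ)/def2-SVP to M06-2X/def2-TZVP//B3LYP-D3(BJ)/def2-SVP raises the barrier, counted from the separated molecules, by 5.6 kcal/mol.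

And the third level, applied in the same manner to the same set of structures? The calculation finds a 69.4 kcal/mol barrier in electronic energy above the separated molecules at ωB97M-V/def2-TZVP//B3LYP-D3(BJ)/def2-SVP in the gas phase. As for the size of this shift, in electronic energy in the gas phase, the change from B3LYP-D3(BJ)/def2-SVP to ωB97M-V/def2-TZVP//B3LYP-D3(BJ)/def2-SVP raises the barrier, counted from the separated molecules, by 3.9 kcal/mol.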